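`COC(=O)C[C:4]#[N+:3][S-:1].CS[CH:7]=[CH2:2]>>COC(=O)C[C:4]1=[N:3][S:1][CH2:2][C@@H:7]1SC`

`COC(=O)C[C:4]#[N+:3][S-:1].CO[CH:7]=[CH2:2]>>COC(=O)C[C:4]1=[N:3][S:1][CH2:2][C@@H:7]1OC`

One class holds both reactions shown: taken from left to right as drawn, either one is a 1,3-dipolar cycloaddition of a nitrile sulfide to an alkene.

The single change sits on the alkene: the methylthio member carries a methylthio group on C7, and the methoxy member carries a methoxy group on that same carbon. On the left-hand side of each reaction stand two separate molecules. One is the nitrile sulfide, whose carbon C4 bears a methylene group linked to a methyl ester. The other is the alkene, with C7 double-bonded to its methylene end, C2. The nitrile sulfide has a formal plus charge on N3 and a formal minus charge on S1. The right-hand side of each reaction is one neutral molecule holding a five-membered ring. That ring runs through S1, N3, C4, C7 and C2. Two bonds are new in both reactions: C4-C7 and S1-C2. C7-C2 drops to a single bond, and C4-N3, triple on the left, is double on the right. The formal charges are gone. The changed group stands directly on C7 on both sides, an atom whose bonds change. On the left, C7 is an alkene carbon; on the right, it is a ring carbon bonded to C4 and C2.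

One definition serves both members: right-hand side less left-hand side, taken between the separate, relaxed molecules of the two sides; neither the kind of energy nor the medium changes: each number is an electronic reaction energy in the gas phase; reaction energies are ranked with their signs, the more negative being the lower, and not ranked at 1.0 kcal/mol or less apart; structures are not part of the comparison: reactants and products are those optimised at B3LYP-D3(BJ)/def2-SVP for both levels.

For the reaction energy at M06-2X/def2-TZVP the calculation returns -48.8 kcal/mol for the methylthio member and -44.3 kcal/mol for the methoxy member; the difference comes to 4.5 kcal/mol, and the lower value belongs to the methylthio member.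

The methylthio member's reaction energy at ωB97M-V/def2-TZVP amounts to -54.7 kcal/mol, the methoxy member's to -49.8 kcal/mol, so that the methylthio member lies 4.9 kcal/mol lower.

Run the methoxy member's reaction forwards and the methylthio member's backwards, on paper: the energy of that exchange is the methoxy member's reaction energy less the methylthio member's.

The shifts from M06-2X/def2-TZVP to ωB97M-V/def2-TZVP are -5.9 kcal/mol (the methylthio member) and -5.5 kcal/mol (the methoxy member); the difference between the two changes by 0.4 kcal/mol, from +4.5 kcal/mol to +4.9 kcal/mol.

From 621 reactions of this class 1,131 pairs were formed and counted: 0.4 kcal/mol is the median size of a difference's change, 6.0 kcal/mol that of a reaction energy's shift; in eight pairs out of ten the change is 0.8 kcal/mol or less; a lower member is named at M06-2X/def2-TZVP in 890 pairs; at ωB97M-V/def2-TZVP that member stays lower in 823, gives way in none, and the call is too close in 67; this pair is part of that count.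

In the case of one more pair from this class, the difference at M06-2X/def2-TZVP is kept as the estimate at ωB97M-V/def2-TZVP, with 0.8 kcal/mol either way covering eight cases out of ten; the lower member stays the lower in 823 of 890 pairs that can be ranked; for a single reaction energy the median shift is 6.0 kcal/mol, two times the difference's 0.4 kcal/mol or more; agreement between the two settings is counted; the accuracy of either level is a separate matter.

Carried over unchanged, this pair's difference would be off by 0.4 kcal/mol, within the 0.8 kcal/mol allowed; the ranking is the same both times: the methylthio member lies lower at M06-2X/def2-TZVP and at ωB97M-V/def2-TZVP.

How often such an estimate holds was counted on some computed cases of the class; for further cases it may hold less often.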